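A chlorine atom on one partner and a cyano group on the other are the two substituents next to the reacting carbons in `Cl[C:1]1=[CH:3]C[CH:6]=[CH:2]1.N#C[C:9]#[CH:4]>>N#C[C:9]1=[CH:4][C@H:6]2C[C@@H:3]1[C:1](Cl)=[CH:2]2`. As drawn, from left to right, this step is a Diels-Alder reaction with an alkyne as the dienophile. The diene, `Cl[C:1]1=[CH:3]C[CH:6]=[CH:2]1`, is a five-membered carbon ring: double bonds join C3 to C1 and C2 to C6, a single bond joins C1 to C2, and a methylene group links C3 with C6. Chlorine is bonded to C1, an inner carbon of the diene and the neighbour of the reacting end C3, while the other reacting end, C6, has C2 as its neighbour, and C2 bears a hydrogen. The dienophile, `N#C[C:9]#[CH:4]`, is a terminal alkyne: C4 bears a hydrogen and C9 bears the cyano group. The right side holds one molecule, `N#C[C:9]1=[CH:4][C@H:6]2C[C@@H:3]1[C:1](Cl)=[CH:2]2`, a bicyclic skeleton of seven carbon atoms with C3 and C6 as bridgeheads. Two bonds form, C3-C9 and C6-C4, and the first of these joins the ring carbon beside the chlorine-bearing C1 to the cyano-bearing carbon. C3-C1 drops to a single bond, C2-C6 drops to a single bond, and C1-C2 rises to a double bond. C9-C4 drops from a triple to a double bond. The two levels differ in how the energy is computed, not in the structures: the geometries are those of B3LYP-D3(BJ)/def2-SVP; reaction energies are differences between the separate, relaxed molecules of the two sides; electronic energies in the gas phase are used throughout. The reaction energy of this step is -31.3 kcal/mol at B3LYP/def2-SVP, -38.4 kcal/mol at B3LYP-D3(BJ)/def2-SVP, a shift of -7.1 kcal/mol. In this class, with 121 steps counted, the same change of level shifts the reaction energy by -8.6 kcal/mol in the median, by -10.8 kcal/mol to -6.9 kcal/mol in eight of ten; among those counted, this step lies inside that span. Given a further step of the class, the estimate of the reaction energy at B3LYP-D3(BJ)/def2-SVP is the value at B3LYP/def2-SVP less 8.6 kcal/mol; 2.2 kcal/mol is the margin, as far as that span reaches from the median; the margin tells how well the one level can stand in for the other in this class, not how accurate either is. On this step: -31.3 kcal/mol less 8.6 kcal/mol gives -39.9 kcal/mol, where B3LYP-D3(BJ)/def2-SVP gives -38.4 kcal/mol; the difference, 1.5 kcal/mol, is inside the margin.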